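What the forecaster had before it was a pair of drawings and a list of the bonds that change; what it lacked was any computed energy, length or bond order. The reactant `N#CCC1(O)CC1` carries, on one carbon of a three-membered ring, a hydroxyl group and a cyanomethyl arm. In the labelled form `N#[C:8][CH2:3][C:1]1([OH:9])CC1`, C1 is the ring carbon, O9 the hydroxyl oxygen, C3 the methylene carbon and C8 the carbon of the cyano group. The products are `[CH2:3]=[C:1]1CC1` and `N#[C:8][OH:9]`. Reading one side against the other, O9-C8 forms, C3-C8 breaks, O9-C1 breaks, and C1-C3 rises to a double bond. The four labelled atoms are joined in sequence, so the oxygen can reach C8 only by closing a ring of four atoms with C1 and C3.

From this the forecaster reasoned that a four-centre fragmentation should be intrinsically costly. It argued that the oxygen would have to approach the linear cyano carbon roughly side-on, and that the breaking carbon-carbon bond could not overlap well with the forming carbon-oxygen bond. The forecaster thought the cyano group would make C8 a reasonable acceptor for the oxygen, which it judged to be of limited help. On the barrier, the forecaster concluded that the value should lie in the range it thought typical of thermal four-centre cleavages of strong single bonds. For the geometry, it expected the old carbon-oxygen bond to be substantially stretched at the saddle point. The new bond from oxygen to the cyano carbon was expected to be fairly well formed yet still long. The forecaster assumed that an exocyclic double bond on the small ring would make the product side costly, so it expected a geometry closer to the products and guessed a late transition state.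

The computed geometry can be taken bond by bond, beginning with the bond that the oxygen leaves. The optimised structures show O9-C1 at 1.39 Å at the reactant end of the path and O9-C1 at 1.93 Å at the transition state. For this distance, the forecast of 2.05 Å for O9-C1 came out 0.12 Å too long, which counts as a hit. The bond that the oxygen makes is the next to ask about. Here the calculation finds O9-C8 at 1.50 Å, to be set beside O9-C8 at 1.30 Å at the product end of the path. The blind forecast of 1.88 Å for O9-C8 at the transition state came out 0.38 Å too long. The carbon-carbon bond of the cyanomethyl arm completes the set, with C3-C8 at 1.47 Å at the reactant end of the path and C3-C8 at 1.61 Å at the transition state.

Lengths alone do not say how far each bond has come, and for that question the bond orders are needed; bond orders are Wiberg bond orders in the IAO basis and charges are IAO charges. On this count O9-C1 has made 58% of its change in bond order at the transition state, and O9-C8 has made 63% of its change in bond order. For the third bond, C3-C8 has made 25% of its change in bond order. The sequence along the path is given in the same terms: along the path O9-C8 and O9-C1 change together, and along the path O9-C8 changes before C3-C8. Over the whole set, the three forming and breaking bonds have made 49% of their change in bond order on average at the transition state. As to where the saddle point lies between the two ends, the blind forecast that the transition state would be late does not hold: the transition state is central.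

There remains the height of the saddle point. A convention is needed before any energy is quoted: barriers are counted from the minimum at the reactant end of the path; unless something else is named they are given in electronic energy, in the gas phase, at B3LYP-D3(BJ)/def2-SVP. For this four-membered ring of reacting atoms the computation yields a barrier of 86.0 kcal/mol in electronic energy above the minimum at the reactant end of the path at B3LYP-D3(BJ)/def2-SVP in the gas phase. Against that value, the blind forecast of 55.0 kcal/mol for the barrier in electronic energy above the minimum at the reactant end of the path at B3LYP-D3(BJ)/def2-SVP in the gas phase came out 31.0 kcal/mol too low. B3LYP-D3(BJ)/def2-SVP puts this step's barrier too low: on the same geometries ωB97M-V/def2-TZVP gives 93.0 kcal/mol.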